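Bromo member: `C/[N+:5]([CH2-:9])=[CH:3]/C#N.Br[C:4]#[CH:2]>>C[N:5]1[CH2:9][CH:2]=[C:4](Br)[C@@H:3]1C#N`

Cyano member: `C/[N+:5]([CH2-:9])=[CH:3]/C#N.N#C[C:4]#[CH:2]>>C[N:5]1[CH2:9][CH:2]=[C:4](C#N)[C@H:3]1C#N`

The pair shown is made of two reactions of a single class: from left to right as drawn, a 1,3-dipolar cycloaddition of an azomethine ylide to an alkyne each time.

One group is all that separates the two: the bromo member has a bromine atom on C4, the cyano member a cyano group on C4. Left-hand side, both cases: two separate molecules. One is the open-chain ylide, with a positive formal charge on N5, a negative formal charge on the methylene end C9, and a double bond joining N5 to C3. The other is the alkyne, its triple bond between C4 and C2. Right-hand side: one neutral molecule, a five-membered ring of N5, C9, C2, C4 and C3. Two new bonds close that ring: C3-C4 forms and C9-C2 forms. C4-C2 is a double bond on the right-hand side, and the carbon-nitrogen double bond of the ylide is a single bond there. Both formal charges are gone. Now the changed group: it stands on C4 on both sides, directly on an atom whose bonds change. On the left-hand side, C4 is an alkyne carbon. On the right-hand side, C4 is a ring carbon, which puts the group next to C2 and C3, with N5 and C9 further off.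

What is compared throughout is the electronic reaction energy in the gas phase; reaction energies are ranked with their signs, the more negative being the lower, and not ranked at 1.0 kcal/mol or less apart; structures are not part of the comparison: reactants and products are those optimised at B3LYP-D3(BJ)/def2-SVP for both levels; a reaction energy is, for both members, the difference between the separate, relaxed molecules of the two sides, left-hand side subtracted from right-hand side.

At M06-2X/def2-TZVP, -76.6 kcal/mol is computed as the reaction energy of the bromo member, -72.8 kcal/mol as that of the cyano member; the bromo member's reaction energy is the lower of the two, by 3.8 kcal/mol.

The bromo member's reaction energy at ωB97M-V/def2-TZVP amounts to -82.0 kcal/mol, the cyano member's to -78.1 kcal/mol; the bromo member's reaction energy is the lower of the two, by 3.9 kcal/mol.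

Subtracting the bromo member's reaction energy from the cyano member's gives the energy of a formal exchange: the cyano member's reaction forwards, the bromo member's backwards.

The bromo member's reaction energy shifts by -5.4 kcal/mol between M06-2X/def2-TZVP and ωB97M-V/def2-TZVP; the cyano member's shifts by -5.3 kcal/mol; the difference between the two changes by 0.1 kcal/mol, from +3.8 kcal/mol to +3.9 kcal/mol.

From 374 reactions of this class 545 pairs were formed and counted: this change of level shifts a reaction energy by 5.4 kcal/mol and the difference within a pair by 0.3 kcal/mol, median sizes; in eight pairs out of ten the difference changes by at most 0.9 kcal/mol; of 467 pairs with a lower member at M06-2X/def2-TZVP, that member is still the lower at ωB97M-V/def2-TZVP in 461, the other one in none, and the call is too close in 6; this pair is part of that count.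

For one more pair from the class, take the difference at ωB97M-V/def2-TZVP to be its value at M06-2X/def2-TZVP: within 0.9 kcal/mol of that value eight times out of ten; in 461 of the 467 ranked pairs the lower member stays the same; for a single reaction energy the median shift is 5.4 kcal/mol, two times the difference's 0.3 kcal/mol or more; the counts compare one setting with the other and give no verdict on either level.

The rule, applied to this pair, misses by 0.1 kcal/mol, within the 0.9 kcal/mol allowed; at M06-2X/def2-TZVP as at ωB97M-V/def2-TZVP, the lower reaction energy belongs to the bromo member.

How often such an estimate holds was counted on some computed cases of the class; for further cases it may hold less often.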